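Look at `C[C:5]#[N+:4][C-:7](c1ccc(Br)cc1)[CH:9]=[CH2:2]>>C[C:5]1=[N:4][C:7](c2ccc(Br)cc2)=[CH:9][CH2:2]1` and ask which bonds have to be made and broken: C5-C2 has to be made, and no pair of atoms loses its bond altogether. As drawn, from left to right, this step is a 1,5-electrocyclisation of a C-vinyl nitrile ylide. What are you starting from? The reactant is an open chain with a positive formal charge on N4 and a negative one on C7. N4 links C7 to C5, and C5-N4 is drawn as a triple bond. What sits at the reacting atoms? C5 carries a methyl group. C7 carries a para-bromophenyl group and the vinyl group, whose inner carbon is C9 and whose terminal methylene carbon is C2. Which other bonds change in the drawing? C5-N4 drops to a double bond, C9-C2 drops to a single bond, and C7-C9 rises to a double bond. And what is new in the product, `C[C:5]1=[N:4][C:7](c2ccc(Br)cc2)=[CH:9][CH2:2]1`? You now have a five-membered ring with no formal charges, and C2, still a methylene carbon, is bonded to C5, which bears the methyl group. Measured from the reactant at its lowest located minimum, the two barriers share one level, B3LYP-D3(BJ)/def2-SVP in the gas phase, which also gave geometries and harmonic frequencies; in this class one molecule passes through the saddle point. The zero-point energy is the vibrational energy left at absolute zero; the saddle point's share less the starting point's is added to the electronic barrier. This step's barrier: 11.4 kcal/mol in electronic energy, 10.9 kcal/mol with zero-point energy; the correction is -0.5 kcal/mol. The class is counted over 73 steps: their median correction is -0.5 kcal/mol, and four in five of them fall between -0.6 kcal/mol and -0.3 kcal/mol; the step told here lies inside that range. To estimate a further step of this class, take 0.5 kcal/mol off its electronic barrier and expect to be within 0.2 kcal/mol, as for at least four in five counted steps. Here: 10.9 kcal/mol with the median correction, 10.9 kcal/mol by the calculation: 0.0 kcal/mol apart, inside the margin.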